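Two bonds must form in `[CH2:6]=[O+:2][O-:7].CC(C)[C:8](C)=[CH2:3]>>CC(C)[C@@:8]1(C)[CH2:6][O:2][O:7][CH2:3]1`: C6-C8 and O7-C3. No bond between two atoms disappears in the drawing, but C6-O2 drops to a single bond, and C8-C3 drops to a single bond as well. Trust only what is drawn, and take the partners one at a time. In `[CH2:6]=[O+:2][O-:7]`, C6 is a methylene end, double-bonded to O2, which carries the positive formal charge, and O2 is bound to O7, which carries the negative one. In `[CH2:3]=[C:8](C)C(C)C`, C3 is a methylene end, and C8 holds a methyl group and an isopropyl group. The two ends of the chain, C6 and O7, each take a carbon of the alkene: C6 bonds to C8, and O7 bonds to C3. O2 stays between C6 and O7 and takes up no new bond. The drawn product `CC(C)[C:8]1(C)[CH2:6][O:2][O:7][CH2:3]1` has a five-membered ring with two oxygens next to each other. In that drawing C8 is bound to C6, to C3, to the methyl group and to the isopropyl group, and the formal charges on O2 and O7 are gone.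

As drawn, from left to right, this step is a 1,3-dipolar cycloaddition of a carbonyl oxide to an alkene.

A distance or an energy has to come from the calculation, and a sceptic asks for the terms of both. First the terms: unless something else is named, an energy here is an electronic energy at B3LYP-D3(BJ)/def2-SVP in the gas phase, and a barrier is counted from the complex of the two partners. For the bonds, by bond order is meant the Wiberg bond order in the IAO basis.

How far apart do C6 and C8 stand, and O7 and C3? In the calculation, at 1% of the stretch of the path in which the bonds change the electronic energy at B3LYP-D3(BJ)/def2-SVP in the gas phase is 3.1 kcal/mol above the complex of the two partners, with C6-C8 at 2.85 Å (bond order 0.06), O7-C3 at 2.70 Å (0.06).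

Where does the transition state lie? On the computed path, the transition state lies at 36% of the stretch of the path in which the bonds change.

A place on the stretch is one measure only, so how far have the forming bonds C6-C8 and O7-C3 come at that point? By the bond orders, the two forming bonds have made 21% of their change in bond order at the transition state, on average: by that measure (under 40% early, over 60% late) it is early; where it lies on the way, in per cent of the stretch, is another measure.

How high does that saddle stand? The calculation gives a 4.9 kcal/mol barrier in electronic energy above the complex of the two partners at B3LYP-D3(BJ)/def2-SVP in the gas phase. Beside it stands a 6.7 kcal/mol barrier in electronic energy above the complex of the two partners at ωB97M-V/def2-TZVP//B3LYP-D3(BJ)/def2-SVP in the gas phase.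

Along the path the bonds change in one stage.

What lengths and bond orders do C6-C8 and O7-C3 have beyond the saddle? The computed path has it that at 74% of the stretch of the path in which the bonds change the electronic energy at B3LYP-D3(BJ)/def2-SVP in the gas phase is 12.8 kcal/mol below the complex of the two partners, with C6-C8 at 1.91 Å (bond order 0.74), O7-C3 at 1.95 Å (0.68).

At 74% of that stretch the path is not yet at its end: the energy there lies 44.6 kcal/mol above the minimum at the product end of the path. The calculation assigns the step a reaction energy of -57.4 kcal/mol in electronic energy between the minima at the two ends of the path at B3LYP-D3(BJ)/def2-SVP in the gas phase.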